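Read as drawn, `CC(=O)N(C)[C@@]1(C)C[C@@H:1]2[CH:3]=[CH:8][C@H:5]1[C:7](=O)[O:6]2>>O=[C:7]=[O:6].CC(=O)N(C)[C@@]1(C)C[CH:1]=[CH:3][CH:8]=[CH:5]1` puts a quaternary carbon with a methyl group and an amide nitrogen directly beside the reacting atom C5. C5 also carries the carbonyl carbon C7. The other bridgehead, C1, carries a methylene group and the ring oxygen O6, and the double bond C8-C3 links the two bridgeheads. As drawn, from left to right, this step is a retro-Diels-Alder loss of carbon dioxide from the bicyclic adduct of a 2-pyrone and an alkene. Two bonds break, C5-C7 and C1-O6. C8-C3 drops to a single bond, C5-C8 and C3-C1 rise to double bonds, and O6-C7 rises to a double bond.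

The forecaster reasoned that the barrier should lie below that of alkene extrusion from an all-carbon bicyclic frame. It reasoned that carbon dioxide would leave as a very stable fragment, and that the carbon-oxygen bond would stretch readily. The forecaster thought that the substituted quaternary carbon would slightly destabilise the reactant and trim the barrier. Opening the bicyclic frame should also help. The forecaster argued that the two broken sigma bonds would be repaid by relaxed carbon dioxide and a conjugated diene. It expected the fragmentation to run downhill in electronic energy.

For the energies that follow, unless something else is named, an energy here is an electronic energy at ωB97M-V/def2-TZVP on geometries from B3LYP-D3(BJ)/def2-SVP in the gas phase, and a barrier is counted from the reactant at its lowest located minimum. The calculation arrives at a barrier in electronic energy above the reactant at its lowest located minimum at ωB97M-V/def2-TZVP//B3LYP-D3(BJ)/def2-SVP in the gas phase that comes to 37.6 kcal/mol. Concerning the climb, the blind forecast of 29.0 kcal/mol for the barrier in electronic energy above the reactant at its lowest located minimum at ωB97M-V/def2-TZVP//B3LYP-D3(BJ)/def2-SVP in the gas phase lies 8.6 kcal/mol under the calculated value.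

The minimum at the reactant end of the path offers a starting point of its own, and the count from it yields a barrier in electronic energy above the minimum at the reactant end of the path at ωB97M-V/def2-TZVP//B3LYP-D3(BJ)/def2-SVP in the gas phase that comes to 37.6 kcal/mol.

The same geometries also carry other levels: the barrier in electronic energy above the reactant at its lowest located minimum in the gas phase, always with the saddle point and the minima on both sides as optimised at B3LYP-D3(BJ)/def2-SVP, comes to 30.7 kcal/mol at B3LYP-D3(BJ)/def2-SVP, 28.2 kcal/mol at B3LYP-D3(BJ)/def2-TZVP, 34.8 kcal/mol at ωB97X-D/6-311+G(d,p), 35.7 kcal/mol at ωB97X-D/def2-TZVP and 37.6 kcal/mol at ωB97M-V/def2-TZVP. Set against the level of the geometries, in electronic energy in the gas phase, the change from B3LYP-D3(BJ)/def2-SVP to B3LYP-D3(BJ)/def2-TZVP//B3LYP-D3(BJ)/def2-SVP lowers the barrier, counted from the reactant at its lowest located minimum, by 2.5 kcal/mol. For the second comparison, in electronic energy in the gas phase, the change from B3LYP-D3(BJ)/def2-SVP to ωB97X-D/6-311+G(d,p)//B3LYP-D3(BJ)/def2-SVP raises the barrier, counted from the reactant at its lowest located minimum, by 4.1 kcal/mol. The third comparison completes the series: in electronic energy in the gas phase, the change from B3LYP-D3(BJ)/def2-SVP to ωB97X-D/def2-TZVP//B3LYP-D3(BJ)/def2-SVP raises the barrier, counted from the reactant at its lowest located minimum, by 5.0 kcal/mol.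

Solvent comes in last. Going from the gas phase to a conductor-like polarizable continuum model of acetonitrile at B3LYP-D3(BJ)/def2-SVP, in electronic energy, lowers the barrier, counted from the reactant at its lowest located minimum, by 1.8 kcal/mol, and going from the gas phase to the SMD (solvation model based on density) continuum model of acetonitrile at B3LYP-D3(BJ)/def2-SVP, in electronic energy, lowers the barrier, counted from the reactant at its lowest located minimum, by 1.5 kcal/mol. For the second medium, going from the gas phase to a conductor-like polarizable continuum model of toluene at B3LYP-D3(BJ)/def2-SVP, in electronic energy, moves the barrier, counted from the reactant at its lowest located minimum, by 0.9 kcal/mol, which counts as about the same, and going from the gas phase to the SMD (solvation model based on density) continuum model of toluene at B3LYP-D3(BJ)/def2-SVP, in electronic energy, moves the barrier, counted from the reactant at its lowest located minimum, by 0.7 kcal/mol, which counts as about the same.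

The step ends with a -1.9 kcal/mol reaction energy in electronic energy between the minima at the two ends of the path at ωB97M-V/def2-TZVP//B3LYP-D3(BJ)/def2-SVP in the gas phase. The calculation also records a -5.8 kcal/mol reaction energy in electronic energy between the minima at the two ends of the path at B3LYP-D3(BJ)/def2-SVP in the gas phase. The separated molecules show a 0.7 kcal/mol reaction energy in electronic energy between the separate, relaxed molecules of the two sides at ωB97M-V/def2-TZVP//B3LYP-D3(BJ)/def2-SVP in the gas phase. The blind forecast of -13.0 kcal/mol for the reaction energy in electronic energy between the separate, relaxed molecules of the two sides at ωB97M-V/def2-TZVP//B3LYP-D3(BJ)/def2-SVP in the gas phase lies 13.7 kcal/mol under the calculated value.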